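`C[B:5](c1cccc(C#N)c1)[CH2:9][C:3]#[N:6]`

Boron B5 carries three groups as drawn: a methyl group, an aryl ring with a cyano group on it, and the methylene carbon C9. Next to C9 stands the nitrile carbon C3, and C3 is joined to N6 by a triple bond. The step as drawn is `C[B:5](c1cccc(C#N)c1)[CH2:9][C:3]#[N:6]>>C[B:5](c1cccc(C#N)c1)[N:6]=[C:3]=[CH2:9]`. As drawn, from left to right, this step is a 1,3 shift of boron from carbon to nitrogen in alpha-boryl nitriles. On the right-hand side B5 keeps its methyl group and its aryl ring, and N6 now sits on boron. B5-N6 forms and B5-C9 breaks. C9-C3 rises to a double bond, and C3-N6 drops to a double bond. The cyano group on the aryl ring takes no part in these changes as drawn.

The forecaster reasoned that the lone pair on N6 would reach for the empty orbital on B5 as B5-C9 stretched. It reasoned that N6 would have to engage B5 before B5-C9 was fully released, so it expected B5-N6 to change first and B5-C9 to break later. The forecaster argued that these two bonds would be coupled across C9, C3 and N6. It expected a single concerted passage with the transition state roughly midway. The forecaster reasoned that the cost would come from the cyclic arrangement and from nitrogen having to bend away from linearity.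

Now the path itself. Unless the sentence names something else, read every energy as electronic energy at B3LYP-D3(BJ)/def2-SVP in the gas phase and every barrier as measured from the minimum at the reactant end of the path. Charges are IAO charges and bond orders are Wiberg bond orders in the IAO basis. For B5 and its two partners, N6 and C9, at 26% of the stretch of the path in which the bonds change, the electronic energy at B3LYP-D3(BJ)/def2-SVP in the gas phase is 17.8 kcal/mol above the minimum at the reactant end of the path, with B5-N6 at 2.19 Å (bond order 0.23), B5-C9 at 1.65 Å (0.81).

Where does the transition state lie? The transition state lies at 49% of the stretch of the path in which the bonds change. The blind forecast that the transition state would be central holds: at the transition state the two forming and breaking bonds stand, on average, at 54% of their change in bond order; under 40% counts as early and over 60% as late, so it is central; the per cent of the stretch measures something else, the place on the way.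

Now the height of that saddle point. It comes out as a 25.6 kcal/mol barrier in electronic energy above the minimum at the reactant end of the path at ωB97M-V/def2-TZVP//B3LYP-D3(BJ)/def2-SVP in the gas phase. The path's own figure is a 26.2 kcal/mol barrier in electronic energy above the minimum at the reactant end of the path at B3LYP-D3(BJ)/def2-SVP in the gas phase. The blind forecast of 28.0 kcal/mol for the barrier in electronic energy above the minimum at the reactant end of the path at B3LYP-D3(BJ)/def2-SVP in the gas phase was 1.8 kcal/mol too high, which counts as a hit.

And do the two bonds at boron change one after the other? B5-N6 reaches half of its change at 51% of the stretch of the path in which the bonds change, and B5-C9 reaches half of its change at 45% of that stretch. The blind forecast that B5-N6 would change before B5-C9 along the path is one that these numbers lean against: they put B5-C9 ahead, though not by enough on every measure for a firm call. The forecast that the path would run in one stage holds: along the path the bonds change in one stage.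

For B5-N6 and B5-C9 beyond the transition state, at 98% of the stretch of the path in which the bonds change, the electronic energy at B3LYP-D3(BJ)/def2-SVP in the gas phase is 10.0 kcal/mol above the minimum at the reactant end of the path, with B5-N6 at 1.48 Å (bond order 0.99), B5-C9 at 3.10 Å (0.04).

The point at 98% of that stretch is not the path's end: its energy stands 18.4 kcal/mol above the minimum at the product end of the path. The calculation gives a -8.4 kcal/mol reaction energy in electronic energy between the minima at the two ends of the path at B3LYP-D3(BJ)/def2-SVP in the gas phase. With the geometries unchanged, a better level, ωB97M-V/def2-TZVP, gives this step a reaction energy of -1.4 kcal/mol.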